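What sits on the reacting atoms, before anything is asked about energy? The starting structure is `c1cc(/[CH:6]=[CH:9]\[CH2:2][O:1][CH:8]=[CH2:5])co1`. C6 carries a furan ring and one hydrogen, and it is doubly bonded to C9. C9 is joined to the methylene carbon C2, C2 to the oxygen O1, and O1 to C8, which is doubly bonded to the methylene end C5. On the C6-C9 double bond the furan ring and C2 stand cis. The furan ring is the only group on the six atoms O1, C2, C9, C6, C5 and C8.

What must change? The full reaction is `c1cc(/[CH:6]=[CH:9]\[CH2:2][O:1][CH:8]=[CH2:5])co1>>c1cc([C@H:6]([CH2:5][CH:8]=[O:1])[CH:9]=[CH2:2])co1`. C5-C6 forms and O1-C2 breaks. C8-O1 rises to a double bond, C2-C9 rises to a double bond, C5-C8 drops to a single bond and C9-C6 drops to a single bond. The product is `[CH2:2]=[CH:9][C@@H:6]([CH2:5][CH:8]=[O:1])c1ccoc1`, with an aldehyde at C8 and with both a vinyl group and the furan ring on C6.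

Where, then, is the fork? It lies in the shape of the passage and in nothing that the drawing shows. Both paths make and break the same bonds and reach the same product. The reacting atoms form a ring of six atoms at the transition state, a chair on one path and a boat on the other.

What could be said from the structures alone? The forecaster reasoned that a chair would keep the six atoms staggered. It reasoned that a boat would force eclipsing at the termini. The forecaster thought that the cis furan ring would have to sit pseudoaxial in the chair and pay for contact with the hydrogen on C8. The forecaster argued that the boat would offer the ring a pseudoequatorial place and some compensation, but it was mistaken about the place, as the cis furan ring stays pseudoaxial in the boat too. The forecaster expected that the chair path would keep the lower barrier with a gap eroded by the cis ring.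

Unless something else is named, an energy here is an electronic energy at ωB97M-V/def2-TZVP on geometries from B3LYP-D3(BJ)/def2-SVP in the gas phase, and a barrier is counted from the reactant at its lowest located minimum. As to the order of the two paths, the blind forecast that the chair path would have the lower barrier holds: the barrier in electronic energy above the reactant at its lowest located minimum at ωB97M-V/def2-TZVP//B3LYP-D3(BJ)/def2-SVP in the gas phase on the boat path, 40.4 kcal/mol, is higher than that on the chair path, 35.6 kcal/mol. The blind forecast of 3.0 kcal/mol for the gap by which the chair path would lie below the other, both barriers taken in electronic energy above the reactant at its lowest located minimum at ωB97M-V/def2-TZVP//B3LYP-D3(BJ)/def2-SVP in the gas phase, came out 1.8 kcal/mol too small, which counts as a hit.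

How large is the separation, stated directly? In the calculation, the barrier in electronic energy above the reactant at its lowest located minimum at ωB97M-V/def2-TZVP//B3LYP-D3(BJ)/def2-SVP in the gas phase of the boat path lies 4.8 kcal/mol above that of the chair path. The chair path is favoured over the boat path, of the paths computed. Does the comparison need a second functional beside it? For that, the barrier in electronic energy above the reactant at its lowest located minimum at B3LYP-D3(BJ)/def2-SVP in the gas phase on the chair path, 30.2 kcal/mol, is lower than that on the boat path, 33.7 kcal/mol. Do the end points separate the paths? Computed, the reaction energy in electronic energy between the separate, relaxed molecules of the two sides at ωB97M-V/def2-TZVP//B3LYP-D3(BJ)/def2-SVP in the gas phase on the chair path, -14.1 kcal/mol, and that on the boat path, -14.1 kcal/mol, are about the same.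

That leaves the transition states themselves. What do their changing bonds look like? The optimised structures have lengths of 2.43 Å for C5-C6 and 1.97 Å for O1-C2 at the chair transition state, beside lengths of 2.52 Å for C5-C6 and 2.04 Å for O1-C2 at the boat transition state. Where on the path do these structures stand? The transition state is central in both paths.

How far has each bond come? That question needs a scale, and here bond orders are Wiberg bond orders in the IAO basis, at B3LYP-D3(BJ)/def2-SVP. C5-C6 has made 28% of its change in bond order at the chair transition state, and O1-C2 has made 59% of its change in bond order. C5-C6 has made 26% of its change in bond order at the boat transition state, and O1-C2 has made 65% of its change in bond order. Which change stands further on within each structure? At the chair transition state, O1-C2 is further along than C5-C6, and at the boat transition state, O1-C2 is further along than C5-C6.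

Where do the two paths part on these shares? The share of its change in bond order that C5-C6 has made at the chair transition state, 28%, and that at the boat transition state, 26%, are about the same, whereas the share of its change in bond order that O1-C2 has made at the chair transition state, 59%, is smaller than that at the boat transition state, 65%. And the carbon-oxygen distance, compared directly? O1-C2 at the chair transition state, 1.97 Å, is shorter than that bond at the boat transition state, 2.04 Å.

Does the C5-C6 distance at the transition state go along with the barrier here?

In this pair the lower barrier in electronic energy above the reactant at its lowest located minimum at ωB97M-V/def2-TZVP//B3LYP-D3(BJ)/def2-SVP in the gas phase goes with the shorter C5-C6 distance at the transition state.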